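A: How high is the barrier to turning about the ring-to-ring bond in these molecules?

B: Let us read the drawings before any energy: `[c:3]1([c:4]2ccccc2c(Nc2ccc(cc2)C)n[n:5]1)-[c:2]1[c:1]([O:6]C)ccc[cH:7]1` is compound P, and `CC(NC[C@@H]1OC(N(C1)c1cc(F)c(cc1)-c1[cH:8][c:11]([c:12]([O:9]C)cc1)-[c:10]1[n:16]2[cH:15]ccnc2n[n:13]1)=O)=O` is compound Q.

A: What kind of motion are we following?

B: Each shows a biaryl-type turn through the plane.

A: Where do the geometries and energies come from?

B: Both energies and geometries stem from a neural network potential named OrbMol v2.

A: What stands around each axis?

B: Around C2-C3 of compound P, C1 bears a methoxy group, C7 bears a hydrogen, C4 belongs to a fused ring and N5 is bare. Around C11-C10 of compound Q, N16 belongs to a fused ring, N13 is bare, C12 bears a methoxy group and C8 bears a hydrogen.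

A: What is alike, and what differs, at the moving part?

B: Each axis has a benzene ring with a methoxy group on the side, and each partner ring offers a bare nitrogen beside the axis. The difference lies at the fused edge, which is a carbon in compound P and a nitrogen in compound Q. The axis also enters a phthalazine in compound P, but a triazole fused to a pyrimidine in compound Q.

A: And farther out?

B: The molecules differ in more than the groups beside the axis. In compound P, a nitrogen links a methylphenyl group to the phthalazine carbon across the ring from C3. In compound Q, the methoxy-bearing benzene ring carries a fluorophenyl ring, and that ring carries an oxazolidinone with an acetamide side chain.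

A: Then how high is the barrier in compound P?

B: Counting starts at the starting form, in gas-phase electronic energy. The calculation finds a barrier of 19.3 kcal/mol for compound P. One starting conformer of each molecule was followed. At the top of the barrier C1 of compound P faces N5 and C7 faces C4. The twist about C2-C3 of compound P is about 60° in the starting form, 13° at the top of the barrier and about 60° in the final form. Here O6 is the methoxy oxygen. On the edge where C1 of compound P faces N5, the closest contact at the top of the barrier is O6···N5 at 2.51 Å. End minus start of compound P is 0.0 kcal/mol, too little to call one the lower.

A: And how high is it in compound Q?

B: The path shows a climb of 7.8 kcal/mol to the saddle point for compound Q. The end of compound Q lies at 0.7 kcal/mol against the start, which counts as level. At the top of the barrier C12 of compound Q faces N13 and C8 faces N16. At the top of the barrier the twist of one ring against the other of compound Q comes to 2°; it is about 55° in the starting form and about 60° in the final form. The dihedral angle C12-C11-C10-N16 of compound Q is -179° at the top of the barrier. Here O9 is the methoxy oxygen. Where C12 of compound Q passes N13, O9···N13 closes to 2.61 Å at the top of the barrier. H8 sits on C8, and H15 sits on the pyrimidine carbon bonded to N16. At the top of the barrier, where C8 of compound Q meets N16, H8···H15 is down to 1.69 Å. C11-C10 of compound Q moves from 1.47 Å through 1.48 Å at the top of the barrier to 1.47 Å. The angle C11-C10-N13 of compound Q is 128° in the starting form, 124° at the top of the barrier and 128° in the final form.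

A: What was the model behind these energies fitted to?

B: The potential was trained to match ωB97M-V in def2-TZVPD.

A: How many ways over the top did the calculation follow?

B: One saddle point was found per molecule, and others may exist.

A: Set side by side, how do the barriers compare?

B: From compound Q to compound P the barrier goes up by 11.5 kcal/mol.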